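Notes on a pair of reactions. The 3-pyridyl member: `[CH:7]#[CH:9].c1cncc([S:8][OH:3])c1>>c1cncc([S@:8]([CH:9]=[CH2:7])=[O:3])c1`. The ethyl member: `[CH:7]#[CH:9].CC[S:8][OH:3]>>CC[S@:8]([CH:9]=[CH2:7])=[O:3]`.

The two reactions shown share their class: either one, taken from left to right as drawn, is a syn addition of a sulfenic acid to an alkyne over five centres, giving the vinyl sulfoxide.

Same in both: one partner on the left-hand side is acetylene, with C7 and C9 joined by a triple bond and each carrying its own hydrogen. The other partner is a sulfenic acid, where S8 carries the hydroxyl oxygen O3 and O3 carries H3. The right-hand side is one molecule, a vinyl sulfoxide: S8 carries O3 as a terminal oxygen, drawn doubly bonded, and the vinyl group through C9. Bond changes, told once for both: C7-H3 forms, C9-S8 forms, O3-H3 breaks. C7-C9 is drawn triple on the left and double on the right. The changed group is the other substituent on S8, and on both sides of each reaction it stands directly on S8, an atom whose bonds change. In the 3-pyridyl member it is a pyridine ring attached through a ring carbon, with one ring carbon between that carbon and the ring nitrogen. In the ethyl member it is attached through its methylene carbon, and its methyl end is bonded to that methylene carbon.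

Lower means more negative or less positive, and a lower member is named only where the two differ by more than 1.0 kcal/mol; neither kind of energy has structures of its own: structures and harmonic frequencies are those of B3LYP-D3(BJ)/def2-SVP; neither the level nor the medium changes: each number is a reaction energy at B3LYP-D3(BJ)/def2-SVP in the gas phase; right-hand side less left-hand side, taken between the separate, relaxed molecules of the two sides: that is either member's reaction energy; a molecule's zero-point-corrected energy takes in, beside the electronic energy, the energy that its harmonic vibrations keep at absolute zero.

The 3-pyridyl member's reaction energy in electronic energy amounts to -25.9 kcal/mol, the ethyl member's to -28.8 kcal/mol; the difference comes to 2.9 kcal/mol, and the lower value belongs to the ethyl member.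

In the zero-point-corrected energy, -22.9 kcal/mol is computed as the reaction energy of the 3-pyridyl member, -25.7 kcal/mol as that of the ethyl member, so that the ethyl member lies 2.8 kcal/mol lower.

The difference, the ethyl member's reaction energy less the 3-pyridyl member's, is what a formal exchange would cost or give: the ethyl member's reaction forwards together with the 3-pyridyl member's backwards.

Between electronic energy and the zero-point-corrected energy the shifts in reaction energy are +3.0 kcal/mol for the 3-pyridyl member, +3.1 kcal/mol for the ethyl member; the difference was -2.9 kcal/mol and becomes -2.8 kcal/mol: a change of 0.1 kcal/mol.

For this class the count runs over 279 pairs, which draw on 200 reactions: signs aside, the median is 2.9 kcal/mol for a reaction energy's shift and 0.1 kcal/mol for a difference's change, and 0.2 kcal/mol bounds the change in eight pairs out of ten; a lower member is named in electronic energy in 191 pairs; in the zero-point-corrected energy that member stays lower in 188, gives way in none, and the call is too close in 3; the pairs counted for the class include this pair.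

For one more pair from the class, estimate the difference in the zero-point-corrected energy by the one in electronic energy; eight times out of ten the two lie within 0.2 kcal/mol; in 188 of the 191 ranked pairs the lower member stays the same; one reaction energy alone shifts by 2.9 kcal/mol in the median, at least double the 0.1 kcal/mol of a difference; whether the harmonic treatment is right in itself, these counts do not say.

This pair's own difference changes by 0.1 kcal/mol between the two settings, within the rule's 0.2 kcal/mol; and the ethyl member keeps the lower reaction energy from electronic energy to the zero-point-corrected energy.

How often such an estimate holds was counted on some computed cases of the class; for further cases it may hold less often.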